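The bonds to make and break stand in `COC(=O)C[Se:8]C.CC(C)[C:5](=[O:9])[O:7][OH:2]>>COC(=O)C[Se@:8](C)=[O:2].CC(C)[C:5]([OH:9])=[O:7]`: Se8-O2 forms, H2-O9 forms, O2-H2 breaks, O2-O7 breaks. As drawn, from left to right, this step is an oxidation of a selenide to the selenoxide by a peracid.

I read the atoms now. Se8 carries a methyl group and a methylene group, and that methylene group is bonded to the ester group. On the other partner, C5 carries an isopropyl group, the oxygen O9 and the oxygen O7. O7 is bonded to O2, and O2 carries H2. O2 is the oxygen that ends up on selenium, and H2 ends up on O9. O7-C5 rises to a double bond and C5-O9 drops to a single bond. That is the bookkeeping, and I commit to it.

On to the energies. The saddle point and the minima on both sides were optimised at B3LYP-D3(BJ)/def2-SVP. Every other level here is a single point on those geometries. How high does this saddle point stand above the starting molecules? How far does that number differ from level to level? Where does it stand against the complex of the two partners? And what is the reaction energy? The level is B3LYP-D3(BJ)/def2-SVP in the gas phase, the energies are given in electronic energy and a barrier is counted from the separated molecules, unless something else is named.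

Shifts come first. I begin with the basis set and keep the functional. In the calculation, from B3LYP-D3(BJ)/def2-SVP to B3LYP-D3(BJ)/def2-TZVP//B3LYP-D3(BJ)/def2-SVP the barrier, counted from the separated molecules, rises by 3.5 kcal/mol; both barriers are in electronic energy in the gas phase. Next I go back to the basis set of the geometry and change the functional. For this change the calculation finds that from B3LYP-D3(BJ)/def2-SVP to ωB97X-D/def2-SVP//B3LYP-D3(BJ)/def2-SVP the barrier, counted from the separated molecules, rises by 11.7 kcal/mol; both barriers are in electronic energy in the gas phase.

Now the barriers themselves, in the same order of levels. As computed, level after level on the same structures (the saddle point and the minima on both sides, from B3LYP-D3(BJ)/def2-SVP), the barrier in electronic energy above the separated molecules in the gas phase reads 0.5 kcal/mol at B3LYP-D3(BJ)/def2-SVP, 4.0 kcal/mol at B3LYP-D3(BJ)/def2-TZVP and 12.2 kcal/mol at ωB97X-D/def2-SVP.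

I move the zero to the complex of the two partners. The saddle point then stands at a barrier of 10.4 kcal/mol in electronic energy above the complex of the two partners at B3LYP-D3(BJ)/def2-SVP in the gas phase. I want the gap between the two zeros as well. Counted from the complex of the two partners the barrier in electronic energy at B3LYP-D3(BJ)/def2-SVP in the gas phase is 9.9 kcal/mol higher than counted from the separated molecules. One caution: in a basis of this size each partner borrows the other's basis functions once the two are close, which lowers the complex and the transition state by a few kcal/mol against the separated molecules (basis-set superposition).

Now the two sides of the step. I start with a -24.5 kcal/mol reaction energy in electronic energy between the separate, relaxed molecules of the two sides at B3LYP-D3(BJ)/def2-SVP in the gas phase. With the basis set changed, the calculation yields a -30.6 kcal/mol reaction energy in electronic energy between the separate, relaxed molecules of the two sides at B3LYP-D3(BJ)/def2-TZVP//B3LYP-D3(BJ)/def2-SVP in the gas phase. With the functional changed, the step shows a -23.9 kcal/mol reaction energy in electronic energy between the separate, relaxed molecules of the two sides at ωB97X-D/def2-SVP//B3LYP-D3(BJ)/def2-SVP in the gas phase.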